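In `CCC[N+:2](=[CH2:4])[C-:5](C#N)[C:9](C)=[O:8]`, N2 carries a propyl group and the formal positive charge, and it is joined by a double bond to the methylene end C4. Its other neighbour, C5, bears the formal negative charge and holds a cyano group and an acetyl group, whose carbonyl carbon is C9 and whose oxygen is O8.

The drawn product is `CCC[N:2]1[CH2:4][O:8][C:9](C)=[C:5]1C#N`, which has a five-membered ring and no formal charge.

As drawn, from left to right, this step is a ring closure of an acyl azomethine ylide to a 4-oxazoline.

To get there, C4-O8 forms, closing the ring through the acetyl oxygen. N2-C4 drops to a single bond and C9-O8 drops to a single bond, while C5-C9 rises to a double bond. The cyano group and the propyl group stay where they are, on C5 and N2.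

How far has the new bond come at the transition state? By bond order is meant the Wiberg bond order in the IAO basis, by charge the IAO charge, at B3LYP-D3(BJ)/def2-SVP. The optimised structure has C4-O8 at 1.98 Å at the transition state, and the new bond settles with C4-O8 at 1.45 Å at the product end of the path. The new bond carries a C4-O8 bond order of 0.41 at the transition state, and C4-O8 stands at 39% of its change in bond order.

What of the bonds that shift between single and double? Those stand at a C5-C9 bond order of 1.38, an N2-C4 bond order of 1.42 and a C9-O8 bond order of 1.40.

What happens to the charge on the two atoms that join? C4 has a charge of -0.19 e on C4 at the reactant end of the path and a charge of -0.01 e on C4 at the transition state. O8 has a charge of -0.47 e on O8 at the reactant end of the path and a charge of -0.44 e on O8 at the transition state.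

Where does the transition state lie between reactant and product, and does anything intervene on the way? The saddle point is early, and the path has a single stage.

How high is the climb, and where does the step end? Here the level is ωB97M-V/def2-TZVP//B3LYP-D3(BJ)/def2-SVP in the gas phase, energies are told in electronic energy and a barrier is measured from the minimum at the reactant end of the path, save where something else is named. The calculation finds a 7.5 kcal/mol barrier at ωB97M-V/def2-TZVP//B3LYP-D3(BJ)/def2-SVP in the gas phase, in electronic energy, above the minimum at the reactant end of the path. The step ends with a -7.4 kcal/mol reaction energy at ωB97M-V/def2-TZVP//B3LYP-D3(BJ)/def2-SVP in the gas phase, in electronic energy, between the minima at the two ends of the path.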